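What has to be made and what has to be broken in `COC(=O)[N+:1](=[O:7])[O-:9].FC(F)(F)[C:6]#[CH:8]>>COC(=O)[N:1]1[O:7][CH:8]=[C:6](C(F)(F)F)[O:9]1`? Two bonds form, O7-C8 and O9-C6. Nothing breaks outright as drawn, and you can check that by walking round the product.

Start at N1. It keeps its ester group, a carbonyl carbon with a methoxy group on it, and it keeps both of its oxygens. So what happens at N1? On the left, N1 carries a formal plus charge, O9 carries a formal minus charge, and O7 is joined to N1 through a double bond. On the right, both formal charges are gone, and O7-N1 drops to a single bond.

Now the other partner. It is a terminal alkyne: C8 bears the hydrogen, C6 bears the trifluoromethyl group, and C8-C6 is a triple bond as drawn. In the product, C8-C6 stands as a double bond, with the hydrogen still on C8 and the trifluoromethyl group still on C6. The methoxy group and the trifluoromethyl group stay untouched, since no bond inside either of them changes.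

Which oxygen goes to which carbon? O7 goes to C8, and O9 goes to C6. Follow the atoms and you get N1, O7, C8, C6, O9 and back to N1, so the product holds a ring of five atoms as drawn. The nitro group brings three of them, N1, O7 and O9, and the alkyne brings two, C8 and C6.

How many steps do you need? Here O7-C8 and O9-C6 form in the same step, and at its saddle point the reacting atoms form a ring of five atoms.

Each number in a solvent rests on single points at the gas-phase geometries, in electronic energy at B3LYP-D3(BJ)/def2-SVP, and is set against the gas phase; the barrier is counted from the complex of the two partners; up to 0.5 kcal/mol counts as about the same. The calculation gives a barrier of 26.3 kcal/mol in the gas phase. For acetonitrile, the conductor-like model raises the barrier by 0.6 kcal/mol; SMD raises it by 0.8 kcal/mol. For toluene, the conductor-like model raises the barrier by 0.4 kcal/mol; SMD raises it by 0.7 kcal/mol: the first counts as about the same as in the gas phase. In the conductor-like model the barrier comes out about the same in acetonitrile and in toluene: 0.2 kcal/mol apart. Charges are IAO charges. As drawn, the labelled atoms are the nitrogen N1 and the oxygens O7 and O9 of the nitro group and the alkyne carbons C6 and C8, and the bonds that change at them are O7-C8, O9-C6, O7-N1, C8-C6 and N1-O9. Signs aside, the labelled atoms bear 0.37 e less charge at the transition state than at the reactant end of the path. Take 100 steps computed alike whose labelled atoms bear over 0.10 e less charge, signs aside, at the transition state: acetonitrile in the conductor-like model lowers the barrier in 31 of them, leaves it about the same in 36 and raises it in 33; this step is among the 33 with the higher barrier; in SMD acetonitrile raises this step's barrier.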